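Given `C/[CH:3]=[CH:4]\[CH:8]=[CH2:5].c1coc([CH:2]=[O:6])n1>>C[C@H:3]1[CH:4]=[CH:8][CH2:5][O:6][C@H:2]1c1ncco1`, the forecaster reasoned that an aldehyde should be a poor dienophile toward a plain alkyl-substituted diene. As drawn, from left to right, this step is a hetero-Diels-Alder reaction of a diene with a heterodienophile. Partner A is `[CH2:5]=[CH:8]/[CH:4]=[CH:3]\C`, which bears C3, C4, C5 and C8, and partner B is `[O:6]=[CH:2]c1ncco1`, which bears C2 and O6. The drawing shows the oxazole ring on C2 and the methyl group on C3. Two new bonds form, C3-C2 and C5-O6, and they close a ring of six atoms in `C[C@H:3]1[CH:4]=[CH:8][CH2:5][O:6][C@H:2]1c1ncco1`. In the same step C4-C8 rises to a double bond, while C3-C4, C8-C5 and C2-O6 drop to single bonds.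

The forecaster reasoned that the short, polarized carbonyl pi system of partner B would keep the two new bonds from developing equally. It reasoned that the electrophilic C2 would engage first and that O6 would trail. C5-O6 was therefore expected to stand markedly longer than C3-C2 at the saddle point. The forecaster thought that the oxazole ring would help that first contact without strongly activating the aldehyde. The methyl group on C3 was taken to suit bonding of C3 to the electrophilic carbon (probably a mistake, since a terminal methyl tends to make the far end, C5, the more nucleophilic one), yet it was thought to push that contact out somewhat. The forecaster argued that the Z arrangement of the diene would raise the cost of reaching the reactive shape and add to the barrier. It also reasoned that bringing two molecules together would cost translational and rotational entropy. The forecaster concluded that the transition state would be central.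

The optimised saddle point has C3-C2 at 2.12 Å at the transition state. The forecast of 2.15 Å for C3-C2 came out 0.03 Å too long, which counts as a hit. At the oxygen end the same structure has C5-O6 at 1.96 Å. For this carbon-oxygen contact, the forecast of 2.40 Å for C5-O6 came out 0.44 Å too long. The path ends with C3-C2 at 1.55 Å at the product end of the path and C5-O6 at 1.41 Å.

The bond orders are of Wiberg's kind, in the IAO basis and the charges are IAO charges, at B3LYP-D3(BJ)/def2-SVP. How far have the forming bonds come? C3-C2 has made 44% of its change in bond order at the transition state, and C5-O6 has made 43% of its change in bond order. The blind forecast that the transition state would be central holds: the transition state is central. The structure also carries a synchronicity of 0.99 at the transition state. Along the path the bonds change in one stage, and along the path C3-C2 and C5-O6 change together. Within the diene framework the saddle point has a C4-C8 bond order of 1.47 at the transition state, a C3-C4 bond order of 1.35 and a C8-C5 bond order of 1.41.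

Between the partners, partner A has given up 0.24 e of charge at the transition state, and partner B has taken up 0.24 e of charge at the transition state. Among the frontier orbitals, the calculation places the HOMO of partner A at -6.3 eV at B3LYP-D3(BJ)/def2-SVP and the LUMO of partner B at -2.3 eV at B3LYP-D3(BJ)/def2-SVP. The gap from the HOMO of partner A to the LUMO of partner B at B3LYP-D3(BJ)/def2-SVP, 4.0 eV, is smaller than the gap from the HOMO of partner B to the LUMO of partner A at B3LYP-D3(BJ)/def2-SVP, 6.8 eV.

The energies come next. Energies are given in free energy (harmonic, 1 M) at ωB97M-V/def2-TZVP//B3LYP-D3(BJ)/def2-SVP in the gas phase and a barrier is counted from the separated molecules, unless something else is named. The transition state computed for this step is the exo one; the endo one lies lower in energy. Across the whole step the calculation gives a reaction energy of -9.6 kcal/mol between the separate, relaxed molecules of the two sides, in free energy (harmonic, 1 M) at ωB97M-V/def2-TZVP//B3LYP-D3(BJ)/def2-SVP in the gas phase. Reaching the saddle point means reshaping both molecules, and the electronic distortion energy of partner A at B3LYP-D3(BJ)/def2-SVP in the gas phase, 33.0 kcal/mol, is larger than that of partner B, 12.3 kcal/mol. The 33.0 kcal/mol of electronic energy to distort partner A, the 12.3 kcal/mol of electronic energy to distort partner B and the electronic interaction energy of -21.6 kcal/mol between them add up to the barrier of 23.7 kcal/mol in electronic energy above the separated molecules at B3LYP-D3(BJ)/def2-SVP in the gas phase. Turning to the surrounding medium, the barrier, counted from the separated molecules, rises by 1.1 kcal/mol on the way from the gas phase into the SMD (solvation model based on density) continuum model of acetonitrile, at B3LYP-D3(BJ)/def2-SVP, in electronic energy. For the other medium, the barrier, counted from the separated molecules, moves by 0.9 kcal/mol on the way from the gas phase into the SMD (solvation model based on density) continuum model of toluene, at B3LYP-D3(BJ)/def2-SVP, in electronic energy: the two values count as about the same.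

Now the height of the barrier itself. With the saddle point and the minima on both sides kept as optimised at B3LYP-D3(BJ)/def2-SVP, the barrier in free energy (harmonic, 1 M) above the separated molecules in the gas phase comes to 37.6 kcal/mol at B3LYP-D3(BJ)/def2-SVP, 36.9 kcal/mol at B3LYP-D3(BJ)/6-31G(d), 40.4 kcal/mol at M06-2X/6-311+G(d,p), 35.5 kcal/mol at PBE0-D3(BJ)/def2-SVP and 42.4 kcal/mol at ωB97M-V/def2-TZVP. The blind forecast of 35.0 kcal/mol for the barrier in free energy (harmonic, 1 M) above the separated molecules at ωB97M-V/def2-TZVP//B3LYP-D3(BJ)/def2-SVP in the gas phase came out 7.4 kcal/mol too low.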